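`CO[C:5](C)=[C:8]=O.C1CC([CH:6]=[O:7])C1>>CO[C@@:5]1(C)[C:8](=O)[O:7][C@@H:6]1C1CCC1`

`CO[C:5](C)=[C:8]=O.Fc1cc(F)cc([CH:6]=[O:7])c1>>CO[C@:5]1(C)[C:8](=O)[O:7][C@H:6]1c1cc(F)cc(F)c1`

The two reactions drawn here belong to one class: read from left to right, each is a [2+2] cycloaddition of a ketene with a carbonyl compound to a beta-lactone.

Same in both: the partner on the left is the ketene, with C5 bearing a methoxy group and a methyl group, C5 double-bonded to C8, and C8 double-bonded to its oxygen. The other partner in both is an aldehyde, whose carbonyl carbon C6 carries one hydrogen and is double-bonded to O7. The bond changes are shared as well: C5-C6 forms, joining the substituted ketene carbon to the aldehyde carbon, and C8-O7 forms, joining the central ketene carbon to the aldehyde oxygen. Two bonds form and none breaks as drawn. C5-C8 drops to a single bond, and C6-O7 drops to a single bond. C8 keeps its own oxygen as a carbonyl.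

The change is the group on C6. In the cyclobutyl member it is a saturated four-carbon ring, joined to C6 through one ring carbon. In the 3,5-difluorophenyl member it is a benzene ring, joined to C6 through one ring carbon, with a fluorine on each of the two positions meta to that link. In both members the group stands directly on C6, an atom that gains a bond.

Each product is a four-membered ring of C5, C8, O7 and C6, the beta-lactone. C5 carries the methoxy and methyl groups, C6 carries its hydrogen and the varied group, and both atoms are drawn as stereocentres.

Either member's barrier starts from the separated molecules; each structure is optimised at B3LYP-D3(BJ)/def2-SVP, and the harmonic frequencies are computed on it at the same level; the level and the medium stay the same throughout: B3LYP-D3(BJ)/def2-SVP, in the gas phase; at 1.0 kcal/mol or less a gap counts as too close to call; 298.15 K and 1 atm, ideal gas, are the conditions of the free energies; two freely moving molecules have become one body at the saddle point, which trades translation and rotation for vibration, and the free energy counts this trade where the electronic energy does not.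

In electronic energy, the cyclobutyl member has a barrier of 9.5 kcal/mol and the 3,5-difluorophenyl member one of 8.7 kcal/mol; at 0.8 kcal/mol apart the two are too close to call.

The barriers in free energy are 24.4 kcal/mol for the cyclobutyl member and 22.9 kcal/mol for the 3,5-difluorophenyl member; the 3,5-difluorophenyl member's is the lower by 1.5 kcal/mol.

The barriers move by +14.9 kcal/mol for the cyclobutyl member and by +14.2 kcal/mol for the 3,5-difluorophenyl member between electronic energy and free energy; the gap between the two, counted as the 3,5-difluorophenyl member's barrier less the cyclobutyl member's, changes from -0.8 kcal/mol to -1.5 kcal/mol, by 0.7 kcal/mol.

With 461 pairs of 357 reactions of this class counted, 14.1 kcal/mol is the median size of a barrier's move and 0.3 kcal/mol that of a gap's; eight of ten gaps move by 0.8 kcal/mol or less; of the 338 pairs whose gap is called in electronic energy, the order in free energy is the same in 325, the reverse in none and too close to call in 13; this pair is among those counted.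

Turning to a further pair of the class, take the gap in electronic energy as the estimate of the gap in free energy, usually to within 0.8 kcal/mol; a single barrier is another matter: its median move, 14.1 kcal/mol, is at least twice the gap's, 0.3 kcal/mol; these numbers leave aside how near the harmonic treatment comes to the truth.

Here the gap moves by 0.7 kcal/mol, which is within the allowance of 0.8 kcal/mol; the order of the two is too close to call in electronic energy and called in free energy, with the 3,5-difluorophenyl member the lower.

How often such an estimate holds was counted on some computed cases of the class; for further cases it may hold less often.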